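In `C[C@@H:7]([CH:3]=[CH2:9])[CH2:1][C:6](c1ccccc1)=[CH2:8]>>C/[CH:7]=[CH:3]/[CH2:9][CH2:8][C:6](c1ccccc1)=[CH2:1]`, the bond C9-C8 has to form and the bond C7-C1 has to break. C3-C7 rises to a double bond and C1-C6 rises to a double bond. C9-C3 drops to a single bond and C6-C8 drops to a single bond.

In the reactant, C7 carries the methyl group and is bonded to C3, which has a double bond to C9. C6 carries the phenyl ring and has a double bond to C8. C1 is the methylene link between C7 and C6. The chain runs C8, C6, C1, C7, C3, C9, and its two ends are the atoms that join. In the product, the methyl group is attached to a double bond between C7 and C3, and the phenyl ring remains on C6, now doubly bonded to C1.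

The step drawn here, read from left to right, is a Cope rearrangement.

Where was the saddle point located? It was optimised at B3LYP-D3(BJ)/def2-SVP, as were the minima on both sides, and every other level here is a single point on those geometries. At the saddle point the reacting atoms form a ring of six atoms, in the shape of a boat.

How high is the barrier on these geometries, and how far does the number differ from level to level? What becomes of the reaction energy? For all that comes now, barriers are counted from the reactant at its lowest located minimum; unless something else is named they are given in electronic energy, in the gas phase, at B3LYP-D3(BJ)/def2-SVP. The optimised saddle point stands at a barrier of 36.5 kcal/mol in electronic energy above the reactant at its lowest located minimum at B3LYP-D3(BJ)/def2-SVP in the gas phase. From reactant to product, the calculation finds a reaction energy in electronic energy between the separate, relaxed molecules of the two sides at B3LYP-D3(BJ)/def2-SVP in the gas phase that comes to -2.0 kcal/mol.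

What remains once the dispersion term is taken away from that level? The step then has a barrier of 40.0 kcal/mol in electronic energy above the reactant at its lowest located minimum at B3LYP/def2-SVP//B3LYP-D3(BJ)/def2-SVP in the gas phase. At B3LYP-D3(BJ)/def2-SVP, in electronic energy, the D3(BJ) dispersion term lowers the barrier, counted from the reactant at its lowest located minimum, by 3.4 kcal/mol. Reactant and product are separated by a reaction energy in electronic energy between the separate, relaxed molecules of the two sides at B3LYP/def2-SVP//B3LYP-D3(BJ)/def2-SVP in the gas phase that comes to -0.9 kcal/mol.

What does M06-2X/6-31G(d) give for the same structures? This single point yields a barrier of 41.8 kcal/mol in electronic energy above the reactant at its lowest located minimum at M06-2X/6-31G(d)//B3LYP-D3(BJ)/def2-SVP in the gas phase. In electronic energy in the gas phase, the change from B3LYP-D3(BJ)/def2-SVP to M06-2X/6-31G(d)//B3LYP-D3(BJ)/def2-SVP raises the barrier, counted from the reactant at its lowest located minimum, by 5.3 kcal/mol. For the step as a whole it has a reaction energy in electronic energy between the separate, relaxed molecules of the two sides at M06-2X/6-31G(d)//B3LYP-D3(BJ)/def2-SVP in the gas phase that comes to -1.0 kcal/mol.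

What do the two remaining single points give? The first of the two has a barrier of 38.5 kcal/mol in electronic energy above the reactant at its lowest located minimum at PBE0-D3(BJ)/def2-TZVP//B3LYP-D3(BJ)/def2-SVP in the gas phase. In electronic energy in the gas phase, the change from B3LYP-D3(BJ)/def2-SVP to PBE0-D3(BJ)/def2-TZVP//B3LYP-D3(BJ)/def2-SVP raises the barrier, counted from the reactant at its lowest located minimum, by 1.9 kcal/mol. Its value for the whole step is a reaction energy in electronic energy between the separate, relaxed molecules of the two sides at PBE0-D3(BJ)/def2-TZVP//B3LYP-D3(BJ)/def2-SVP in the gas phase that comes to -1.5 kcal/mol.

The second of the two brings a barrier of 43.9 kcal/mol in electronic energy above the reactant at its lowest located minimum at ωB97M-V/def2-TZVP//B3LYP-D3(BJ)/def2-SVP in the gas phase. In electronic energy in the gas phase, the change from B3LYP-D3(BJ)/def2-SVP to ωB97M-V/def2-TZVP//B3LYP-D3(BJ)/def2-SVP raises the barrier, counted from the reactant at its lowest located minimum, by 7.4 kcal/mol. From reactant to product, this single point has a reaction energy in electronic energy between the separate, relaxed molecules of the two sides at ωB97M-V/def2-TZVP//B3LYP-D3(BJ)/def2-SVP in the gas phase that comes to -0.6 kcal/mol.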